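In `CO[C:5](=[CH2:4])[O:7][CH2:8][C:9]#[C:2]c1ccoc1>>CO[C:5]([CH2:4][C:2](c1ccoc1)=[C:9]=[CH2:8])=[O:7]`, C5 carries a methoxy group and O7 and stands double-bonded to the methylene end C4, O7 is joined to the methylene carbon C8, C8 is joined to the alkyne carbon C9, and the other alkyne carbon C2 bears a furan ring. The new bond C4-C2 forms and O7-C8 breaks, while C5-O7 rises to a double bond, C8-C9 rises to a double bond, C2-C9 drops from a triple to a double bond and C4-C5 drops to a single bond. The atoms C4, C5, O7, C8, C9 and C2 make up a ring of six atoms at the transition state.

As drawn, from left to right, this step is a propargyl Claisen-type [3,3]-sigmatropic rearrangement to an allene.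

The forecaster reasoned that the methoxy group on C5 would make C4 a better nucleophile toward C2. It reasoned that the furan ring on C2 would accept some charge and ease the transition state. The cost of bending the alkyne toward the allene geometry was expected to work against these effects. The forecaster concluded that the barrier would come from the balance of the donor end against that bending cost. The forecaster reasoned that a strong carbonyl pi bond and a new carbon-carbon sigma bond would more than repay the loss of a weak carbon-carbon pi bond and a carbon-oxygen sigma bond. It expected the change from alkyne to allene to take some of this back. It expected the furan conjugation to return a little.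

To attach figures to the step, unless the sentence names something else, read every energy as electronic energy at ωB97M-V/def2-TZVP on geometries from B3LYP-D3(BJ)/def2-SVP in the gas phase and every barrier as measured from the minimum at the reactant end of the path. For this saddle point the calculation gives a barrier that comes to 23.4 kcal/mol in electronic energy above the minimum at the reactant end of the path at ωB97M-V/def2-TZVP//B3LYP-D3(BJ)/def2-SVP in the gas phase. On the height of that barrier, the blind forecast of 24.0 kcal/mol for the barrier in electronic energy above the minimum at the reactant end of the path at ωB97M-V/def2-TZVP//B3LYP-D3(BJ)/def2-SVP in the gas phase came out 0.6 kcal/mol too high, which counts as a hit.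

The kinds of energy come next. Zero-point terms give the step a barrier that comes to 22.2 kcal/mol in electronic energy with zero-point energy above the minimum at the reactant end of the path at ωB97M-V/def2-TZVP//B3LYP-D3(BJ)/def2-SVP in the gas phase. The next kind brings a barrier that comes to 21.7 kcal/mol in enthalpy above the minimum at the reactant end of the path at ωB97M-V/def2-TZVP//B3LYP-D3(BJ)/def2-SVP in the gas phase. Free energy opens with a barrier that comes to 24.5 kcal/mol in free energy (harmonic, 1 atm) above the minimum at the reactant end of the path at ωB97M-V/def2-TZVP//B3LYP-D3(BJ)/def2-SVP in the gas phase. The treatment of low modes after Grimme gives each vibration an entropy between that of a harmonic oscillator and that of a free rotor, closer to the rotor the softer the vibration, while zero-point energy and enthalpy stay harmonic. That treatment gives a barrier that comes to 23.3 kcal/mol in free energy (low modes after Grimme, 1 atm) above the minimum at the reactant end of the path at ωB97M-V/def2-TZVP//B3LYP-D3(BJ)/def2-SVP in the gas phase. The standard state is the last variable of this kind. Here the calculation arrives at a barrier that comes to 24.5 kcal/mol in free energy (harmonic, 1 M) above the minimum at the reactant end of the path at ωB97M-V/def2-TZVP//B3LYP-D3(BJ)/def2-SVP in the gas phase. Its low-mode counterpart is a barrier that comes to 23.3 kcal/mol in free energy (low modes after Grimme, 1 M) above the minimum at the reactant end of the path at ωB97M-V/def2-TZVP//B3LYP-D3(BJ)/def2-SVP in the gas phase.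

The same geometries can also be taken through other levels. The barrier in electronic energy above the minimum at the reactant end of the path in the gas phase, always with the saddle point and the minima on both sides as optimised at B3LYP-D3(BJ)/def2-SVP, comes to 18.7 kcal/mol at B3LYP-D3(BJ)/def2-SVP, 16.9 kcal/mol at B3LYP-D3(BJ)/6-31G(d), 23.5 kcal/mol at M06-2X/6-31G(d), 19.2 kcal/mol at PBE0-D3(BJ)/def2-TZVP and 23.4 kcal/mol at ωB97M-V/def2-TZVP. Set against the geometry's own level, going from B3LYP-D3(BJ)/def2-SVP to B3LYP-D3(BJ)/6-31G(d)//B3LYP-D3(BJ)/def2-SVP, in electronic energy in the gas phase, lowers the barrier, counted from the minimum at the reactant end of the path, by 1.8 kcal/mol. In the same comparison, going from B3LYP-D3(BJ)/def2-SVP to M06-2X/6-31G(d)//B3LYP-D3(BJ)/def2-SVP, in electronic energy in the gas phase, raises the barrier, counted from the minimum at the reactant end of the path, by 4.8 kcal/mol. Going from B3LYP-D3(BJ)/def2-SVP to PBE0-D3(BJ)/def2-TZVP//B3LYP-D3(BJ)/def2-SVP, in electronic energy in the gas phase, moves the barrier, counted from the minimum at the reactant end of the path, by 0.5 kcal/mol: the two values count as about the same.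

The step closes with a reaction energy that comes to -41.3 kcal/mol in electronic energy between the minima at the two ends of the path at ωB97M-V/def2-TZVP//B3LYP-D3(BJ)/def2-SVP in the gas phase. It also carries a reaction energy that comes to -41.6 kcal/mol in electronic energy between the minima at the two ends of the path at B3LYP-D3(BJ)/def2-SVP in the gas phase. The blind forecast of -22.0 kcal/mol for the reaction energy in electronic energy between the minima at the two ends of the path at ωB97M-V/def2-TZVP//B3LYP-D3(BJ)/def2-SVP in the gas phase came out 19.3 kcal/mol too high.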